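In `C[C:4](CC(F)F)([CH3:8])[N+:6](C)(C)[O-:3]>>C[C:4](CC(F)F)=[CH2:8].C[N:6](C)[OH:3]`, the carbon C4 carries four groups: a methyl group, a methylene group joined to a carbon with two fluorine atoms, the methyl carbon C8, and the nitrogen N6. The reactant `C[C:4]([CH3:8])(CC(F)F)[N+:6](C)(C)[O-:3]` is an amine oxide: N6 bears a formal positive charge, two methyl groups and the oxygen O3, and O3 bears a formal negative charge. As drawn, from left to right, this step is a Cope elimination. C8 carries three hydrogens, and one of them, H8, passes to O3: the H8-O3 bond forms and the H8-C8 bond breaks. In the same step the C4-N6 bond breaks and C8-C4 rises to a double bond. One molecule gives two. The first product is the alkene `[CH2:8]=[C:4](C)CC(F)F`, in which C8 is a methylene end and C4 holds the methyl group and the fluorinated chain. The second is dimethylhydroxylamine `C[N:6](C)[OH:3]`, in which N6 and O3 are formally neutral and O3 carries the former H8. Every barrier here is an electronic energy at B3LYP-D3(BJ)/def2-SVP; a solvent model enters by single points alone, on the geometries optimised in the gas phase; barriers are heights above the reactant at its lowest located minimum. For this step the calculation gives a barrier of 20.7 kcal/mol in a conductor-like polarizable continuum model of acetonitrile and of 19.9 kcal/mol in the SMD (solvation model based on density) continuum model of acetonitrile: a change of -0.8 kcal/mol. Taking the 77 counted steps of the class together, a median shift of -1.2 kcal/mol is found, and a span of -1.6 kcal/mol to -0.8 kcal/mol for eight of ten; this step, itself counted, lies at the upper edge of that span. With a further step of the class in view, its barrier in the conductor-like model of acetonitrile less 1.2 kcal/mol stands for the one in the SMD model of acetonitrile, in most cases within 0.4 kcal/mol, the farthest that the span runs from its median; the margin tells how well the one model's barrier can stand in for the other's, nothing on either model's accuracy. With this step's own numbers the rule reads 20.7 kcal/mol less 1.2 kcal/mol, or 19.5 kcal/mol; in the SMD model of acetonitrile the calculation finds 19.9 kcal/mol, a distance of 0.4 kcal/mol, inside the margin; had nothing been taken off, 0.8 kcal/mol would lie between the two.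

How often such an estimate holds was counted on some computed cases of the class; for further cases it may hold less often.

On the same geometries the more reliable ωB97M-V/def2-TZVP puts this step's gas-phase barrier 9.9 kcal/mol higher than B3LYP-D3(BJ)/def2-SVP does.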